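`C/[N:5]=[C:8](C)/[CH:9]=[C:7](/C)[O:1][C:2](=O)c1ccoc1`

The question is how high the barrier of this step is, how that number depends on the level of theory, and where the step leads.

N5 carries a methyl group and is double-bonded to C8, which carries a second methyl group. C8 is joined to C9, the one CH of the chain, and C9 is double-bonded to C7. C7 carries a third methyl group and O1, and O1 is bonded to C2, the carbonyl carbon of an ester that also bears a furan ring. The step as drawn is `C/[N:5]=[C:8](C)/[CH:9]=[C:7](/C)[O:1][C:2](=O)c1ccoc1>>C[N:5](/[C:8](C)=[CH:9]\[C:7](C)=[O:1])[C:2](=O)c1ccoc1`. As drawn, from left to right, this step is a 1,5-shift of an acyl group from oxygen to nitrogen. N5-C2 forms and O1-C2 breaks. C8-C9 rises to a double bond and C7-O1 rises to a double bond, while N5-C8 drops to a single bond and C9-C7 drops to a single bond.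

From these structures one would expect the nitrogen lone pair to attack C2. The forecaster pictured a single passage through a tetrahedral-like carbon at C2. The forecaster judged the imine nitrogen moderately nucleophilic. The forecaster reasoned that the furan ring would donate only weakly and that C2 would be open to attack. The forecaster judged the enol oxygen a reasonably good leaving group. From that picture the forecaster inferred its estimate of the barrier.

The forecaster expected the step to run downhill, and it reasoned that an amide-type nitrogen-carbon bond would replace an ester oxygen-carbon bond. It also reasoned that a ketone carbonyl would replace an imine. It expected a conjugated enaminone whose nitrogen lone pair would donate into both the enone and the furoyl carbonyl.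

Energies are given in electronic energy at ωB97M-V/def2-TZVP//B3LYP-D3(BJ)/def2-SVP in the gas phase, unless something else is named, and a barrier is counted from the reactant at its lowest located minimum. The calculation finds a barrier of 8.1 kcal/mol in electronic energy above the reactant at its lowest located minimum at ωB97M-V/def2-TZVP//B3LYP-D3(BJ)/def2-SVP in the gas phase. The blind forecast of 27.0 kcal/mol for the barrier in electronic energy above the reactant at its lowest located minimum at ωB97M-V/def2-TZVP//B3LYP-D3(BJ)/def2-SVP in the gas phase came out 18.9 kcal/mol too high.

Now the level of theory. Keeping the structures of the saddle point and of the minima on both sides as B3LYP-D3(BJ)/def2-SVP gave them, the barrier in electronic energy above the reactant at its lowest located minimum in the gas phase is 6.8 kcal/mol at B3LYP-D3(BJ)/def2-SVP, 7.6 kcal/mol at B3LYP-D3(BJ)/6-31G(d), 9.0 kcal/mol at M06-2X/6-31G(d), 8.2 kcal/mol at ωB97X-D/def2-TZVP and 8.1 kcal/mol at ωB97M-V/def2-TZVP. In the first comparison with the geometry's own level, going from B3LYP-D3(BJ)/def2-SVP to B3LYP-D3(BJ)/6-31G(d)//B3LYP-D3(BJ)/def2-SVP, in electronic energy in the gas phase, moves the barrier, counted from the reactant at its lowest located minimum, by 0.8 kcal/mol, which counts as about the same. In the second comparison, going from B3LYP-D3(BJ)/def2-SVP to M06-2X/6-31G(d)//B3LYP-D3(BJ)/def2-SVP, in electronic energy in the gas phase, raises the barrier, counted from the reactant at its lowest located minimum, by 2.2 kcal/mol. In the third comparison, going from B3LYP-D3(BJ)/def2-SVP to ωB97X-D/def2-TZVP//B3LYP-D3(BJ)/def2-SVP, in electronic energy in the gas phase, raises the barrier, counted from the reactant at its lowest located minimum, by 1.4 kcal/mol.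

The last question is where the step leads. The step has a -6.4 kcal/mol reaction energy in electronic energy between the minima at the two ends of the path at B3LYP-D3(BJ)/def2-SVP in the gas phase. It also has a -5.4 kcal/mol reaction energy in electronic energy between the minima at the two ends of the path at ωB97M-V/def2-TZVP//B3LYP-D3(BJ)/def2-SVP in the gas phase. It further has a -8.6 kcal/mol reaction energy in electronic energy between the separate, relaxed molecules of the two sides at ωB97M-V/def2-TZVP//B3LYP-D3(BJ)/def2-SVP in the gas phase. The blind forecast of -18.0 kcal/mol for the reaction energy in electronic energy between the separate, relaxed molecules of the two sides at ωB97M-V/def2-TZVP//B3LYP-D3(BJ)/def2-SVP in the gas phase came out 9.4 kcal/mol too low.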